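The bonds at stake can be read off the reaction as drawn, `[H]/[N:1]=[CH:3]\C.C[CH2:4][CH2:8][OH:2]>>[O:2]=[CH2:8].C[CH:3]([NH2:1])[CH2:4]C`: C4-C3 and H2-N1 form, C8-C4 and O2-H2 break. Both breaking bonds belong to the alcohol `C[CH2:4][CH2:8][OH:2]`, and both forming bonds end on the imine `[H]/[N:1]=[CH:3]\C`. The carbon C4 passes from C8 to C3, and the hydrogen H2 passes from O2 to N1. C8-O2 rises to a double bond, and these two atoms leave as `C=O`. C3-N1 drops to a single bond, and the remaining atoms end up in the amine `CCC(C)N`.

At the saddle point the reacting atoms N1, C3, C4, C8, O2 and H2 form a ring of six atoms. This saddle point and the minima on both sides were optimised at B3LYP-D3(BJ)/def2-SVP in the gas phase. Every other level discussed in this case is a single point on those geometries. The discussion concerns this one saddle point and passes no judgement on the levels. What does the barrier of this step come to at each level? How far do the values lie apart from one level to the next? And what energy separates the two sides of the step?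

What follows is electronic energy at B3LYP-D3(BJ)/def2-SVP in the gas phase wherever nothing else is named, with each barrier counted from the separated molecules. The level of the geometry opens the account with a barrier in electronic energy above the separated molecules at B3LYP-D3(BJ)/def2-SVP in the gas phase that comes to 53.2 kcal/mol. The first single point returns a barrier in electronic energy above the separated molecules at B3LYP/def2-SVP//B3LYP-D3(BJ)/def2-SVP in the gas phase that comes to 60.7 kcal/mol. The second brings a barrier in electronic energy above the separated molecules at M06-2X/def2-TZVP//B3LYP-D3(BJ)/def2-SVP in the gas phase that comes to 63.6 kcal/mol. The third single point adds a barrier in electronic energy above the separated molecules at ωB97M-V/def2-TZVP//B3LYP-D3(BJ)/def2-SVP in the gas phase that comes to 64.3 kcal/mol.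

Now the energy between the two sides of the step, taken in the same sequence. The level of the geometry reports a reaction energy of -1.5 kcal/mol in electronic energy between the separate, relaxed molecules of the two sides at B3LYP-D3(BJ)/def2-SVP in the gas phase. The first single point gives a reaction energy of -0.1 kcal/mol in electronic energy between the separate, relaxed molecules of the two sides at B3LYP/def2-SVP//B3LYP-D3(BJ)/def2-SVP in the gas phase. The second gives a reaction energy of 0.3 kcal/mol in electronic energy between the separate, relaxed molecules of the two sides at M06-2X/def2-TZVP//B3LYP-D3(BJ)/def2-SVP in the gas phase. The third closes this series with a reaction energy of -0.7 kcal/mol in electronic energy between the separate, relaxed molecules of the two sides at ωB97M-V/def2-TZVP//B3LYP-D3(BJ)/def2-SVP in the gas phase.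

There remain the shifts of the barrier against the level of the geometry, again in the same sequence. Going from B3LYP-D3(BJ)/def2-SVP to B3LYP/def2-SVP//B3LYP-D3(BJ)/def2-SVP, in electronic energy in the gas phase, raises the barrier, counted from the separated molecules, by 7.5 kcal/mol. Next, going from B3LYP-D3(BJ)/def2-SVP to M06-2X/def2-TZVP//B3LYP-D3(BJ)/def2-SVP, in electronic energy in the gas phase, raises the barrier, counted from the separated molecules, by 10.3 kcal/mol. For the third single point, going from B3LYP-D3(BJ)/def2-SVP to ωB97M-V/def2-TZVP//B3LYP-D3(BJ)/def2-SVP, in electronic energy in the gas phase, raises the barrier, counted from the separated molecules, by 11.1 kcal/mol.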